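In `CC(C)C=[C:6]=[O:2]` an isopropyl group sits on the carbon next to C6, and that carbon also carries one hydrogen; C6 is the central carbon of the cumulated chain, doubly bonded to that neighbour on one side and to O2 on the other. In `O=[C:9]=[CH:5]C(F)(F)F` C5 carries one hydrogen and a trifluoromethyl group, and C9 is the central carbon, doubly bonded to C5 on one side and to an unlabelled oxygen on the other. The reaction as drawn is `CC(C)C=[C:6]=[O:2].O=[C:9]=[CH:5]C(F)(F)F>>CC(C)/C=[C:6]1\[O:2][C:9](=O)[C@H:5]1C(F)(F)F`. The step drawn here, read from left to right, is a [2+2] cycloaddition of two ketenes to a 4-alkylidene beta-lactone (the diketene type).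

Each ketene offers two double bonds at its central carbon, and the two molecules use different ones. In the isopropyl ketene the carbon-oxygen double bond C6-O2 drops to a single bond. In the trifluoromethyl ketene the carbon-carbon double bond C5-C9 drops to a single bond. Two bonds form between the molecules: C5-C6 joins the carbon bearing the trifluoromethyl group to the central carbon of the isopropyl ketene, and C9-O2 joins the central carbon of the trifluoromethyl ketene to the oxygen of the isopropyl ketene. The product holds a new four-membered ring of O2, C9, C5 and C6. On this ring C6 bears an exocyclic double bond to the carbon with the isopropyl group, C9 bears a carbonyl oxygen, and C5 is a stereocentre with its hydrogen and trifluoromethyl group.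

Counted from the separated molecules: electronic energies, gas phase, geometries from B3LYP-D3(BJ)/def2-SVP throughout. This step's barrier is 24.2 kcal/mol at B3LYP-D3(BJ)/def2-SVP and 26.7 kcal/mol at B3LYP-D3(BJ)/def2-TZVP: it moves by +2.5 kcal/mol. Eight of ten of the 266 steps of its class computed alike show a move between +1.2 kcal/mol and +3.4 kcal/mol, with a median of +2.5 kcal/mol: this step lies inside that span. What to allow for on a next step of this class computed alike: 1.3 kcal/mol around the barrier at B3LYP-D3(BJ)/def2-SVP with the class's median added, as in eight of ten or more of these steps. For this step the sum is 26.7 kcal/mol and the barrier at B3LYP-D3(BJ)/def2-TZVP 26.7 kcal/mol: 0.0 kcal/mol apart, within the allowance.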